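Start with what the forecaster could see, and what it could not. It had the two drawn structures, `C/[CH:4]=[C:6](/N)[C:5](=[O:3])[OH:7]` and `C[C@@H:4]([OH:7])[C:6](N)=[C:5]=[O:3]`, the bonds that change, and the question. It had no number at all.

What do the drawings tell you? The hydroxyl oxygen O7 sits on the carboxyl carbon C5 in the reactant and on C4 in the product. C4-O7 forms and C5-O7 breaks. C4, C6, C5 and O7 make up a ring of four atoms at the transition state. The amino group stands on C6 and a methyl group on C4.

How did the reasoning go from there? The forecaster reasoned that a shift of an oxygen across three carbons through a four-membered ring would be electronically disfavoured. It thought that the amino group would make C4 unwelcoming to the incoming oxygen. The methyl group was expected to give only mild help. From this the forecaster concluded that the barrier should be large, and it guessed a value on that basis. The forecaster held that the product would lie above the reactant in energy. The transition state should then look like the product, it argued. For the lengths, the forecaster assumed that the two partial bonds of a four-centre shift would be alike, and it expected the breaking bond to be slightly the longer one.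

Now to the calculation, geometry ahead of energy. As for the course of the path, the path runs in one stage, and along the path C4-O7 and C5-O7 change together. The saddle point carries a single imaginary frequency of 714i cm-1. Where does O7 stand there? The calculation gives C4-O7 at 1.87 Å and C5-O7 at 1.64 Å at the transition state. For reference, the calculation gives a C5-O7 distance of 1.34 Å at the reactant end of the path and a C4-O7 distance of 1.42 Å at the product end of the path.

How far have the bonds changed? A convention comes in here: by bond order is meant the Wiberg bond order in the IAO basis, by charge the IAO charge, at B3LYP-D3(BJ)/def2-SVP. By that count, the two forming and breaking bonds have made 46% of their change in bond order on average at the transition state. The calculation also gives a synchronicity of 0.94 at the transition state.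

You now need the energy, and its convention with it: energies are given in electronic energy at ωB97M-V/def2-TZVP//B3LYP-D3(BJ)/def2-SVP in the gas phase, unless something else is named, and a barrier is counted from the minimum at the reactant end of the path. The calculation gives a barrier of 73.5 kcal/mol in electronic energy above the minimum at the reactant end of the path at ωB97M-V/def2-TZVP//B3LYP-D3(BJ)/def2-SVP in the gas phase. For the two ends of the path it gives a reaction energy of 32.0 kcal/mol in electronic energy between the minima at the two ends of the path at ωB97M-V/def2-TZVP//B3LYP-D3(BJ)/def2-SVP in the gas phase.

That leaves the verdicts, item by item. On the height of the climb, the blind forecast of 52.0 kcal/mol for the barrier in electronic energy above the minimum at the reactant end of the path at ωB97M-V/def2-TZVP//B3LYP-D3(BJ)/def2-SVP in the gas phase came out 21.5 kcal/mol too low. On the place of the saddle point along the path, the blind forecast that the transition state would be late does not hold: the saddle point is central. On the bond to C4, the blind forecast of 1.90 Å for C4-O7 at the transition state came out 0.03 Å too long, which counts as a hit. On the bond to C5, the forecast of 1.98 Å for C5-O7 came out 0.34 Å too long.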